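The bonds to be made and broken stand in the drawn reaction `C[C:7]1=[C:8](c2ccco2)[C:1](=[O:3])[C:5](=[O:2])[O:9]1>>C[C:7]([C:8](c1ccco1)=[C:1]=[O:3])=[O:9].[C-:5]#[O+:2]`: O9-C5 and C5-C1 break. The step drawn here, read from left to right, is a loss of carbon monoxide from a furan-2,3-dione to an alpha-oxoketene. The reactant `C[C:7]1=[C:8](c2ccco2)[C:1](=[O:3])[C:5](=[O:2])[O:9]1` holds a five-membered ring of C7, C8, C1, C5 and O9. O9 is the ring oxygen, joined by single bonds to C7 and to C5. C5 carries the carbonyl oxygen O2, and its ring neighbour C1 carries the carbonyl oxygen O3. The two carbonyl carbons stand side by side, joined by C5-C1. C7 and C8 are the two carbons of the ring's carbon-carbon double bond, and each bears a group: C7 a methyl group, C8 a furyl group, attached through the furan carbon next to the furan oxygen. C8 therefore stands between C7 and C1, with the furyl group directly on a reacting atom and the carbonyl group of C1 next to it. The atoms of the furan ring carry no labels, and none of its bonds stands among those that change.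

Reading from left to right, one molecule goes in and two come out. The break of O9-C5 opens the five-membered ring at its oxygen, and the break of C5-C1 detaches C5 from the carbon skeleton. C5 departs with O2 as carbon monoxide, `[C-:5]#[O+:2]`, drawn with formal charges of opposite sign on its two atoms. C5-O2 rises to a triple bond. The other atoms of the ring stay joined as the open chain `C[C:7](=[O:9])[C:8](=[C:1]=[O:3])c1ccco1`. O9 remains on C7, and O9-C7 rises to a double bond. C7 is then a carbonyl carbon that carries the methyl group. C8-C7 drops to a single bond. C1-C8 rises to a double bond. C1, still bound to O3, ends as the central carbon of a ketene, with double bonds drawn to C8 and to O3. C8 keeps the furyl group and is now bonded to both C7 and C1. Every pair of atoms bonded in the two products is already bonded in the reactant, and the changes between them run around the ring from O9 through C7 and C8 to C1.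

How far a bond has come means the share that it has made of its change in Wiberg bond order between the path's two ends; energies are electronic, at B3LYP-D3(BJ)/def2-SVP, in the gas phase, counted from the minimum at the reactant end of the path. 34.1 kcal/mol up to the saddle point, +24.6 kcal/mol from end to end of the path. At the saddle point O9-C5 measures 2.10 Å (bond order 0.23) and C5-C1 measures 2.11 Å (bond order 0.33). 70%: so far, on the mean, the two breaking bonds have come at the saddle point; over 158 steps of the class, computed alike, the median is 69%, and the middle eight tenths run from 65% to 74%: this step lies inside that span. Up to a reaction energy of +18.8 kcal/mol, their median, these steps make up the less uphill half, with saddle points at a median of 67%; the other half at 72%: in this class the bonds have come less far at the saddle points of the less uphill steps; this step is of the more uphill half. Its class beside two others computed alike, in the order of their median reaction energies; each gives that median and the median of how far the bonds have come at the saddle points: a 1,3-dipolar cycloaddition of a diazo compound to an alkyne, 233 steps: -44.0 kcal/mol, 27%; a [3,3]-sigmatropic rearrangement of an allylic cyanate or thiocyanate to an isocyanate or isothiocyanate, 162 steps: -29.8 kcal/mol, 38%; this step's class, 158 steps: +18.8 kcal/mol, 69%. In 78 of every 100 steps of this step's class the bond that stands in O9-C5's place is further along at the saddle point than the one in C5-C1's, in 0 the other way round; in 22 the two are level or no call can be made; in this step O9-C5 is the further along. In this step's class the bonds have come within 5 points of the class's median in eight of ten or more of the steps: so much to allow for on a next step of the class; less far the less uphill that next step is. With the geometries unchanged, a better level, ωB97M-V/def2-TZVP, gives this step a reaction energy of +16.0 kcal/mol. At ωB97M-V/def2-TZVP the median reaction energy for this step's class would be about +12 kcal/mol in place of +18.8 kcal/mol.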